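Two methyl groups sit on the ring of the reactant in `C[C@@H:8]1[CH2:9][C@H:4](C)[CH2:7]1>>C[CH:4]=[CH2:9].C[CH:8]=[CH2:7]`: one on C4 and one on C8, while C7 and C9 are methylene groups. The steps classed with this one are steps that start from one molecule, taken from two public data sets and computed anew; they share one pattern of bonds with it: two carbon-carbon bonds break and two carbon-carbon single bonds become double bonds. The sorting looks at the changing bonds and at which of them share an atom, at nothing beyond in the molecule; the members hold up to 10 non-hydrogen atoms. The reactant is a dimethylcyclobutane, a saturated hydrocarbon with one ring of four carbon atoms and no heteroatom. The ring runs C8, C9, C4, C7 and back to C8, so the two methyl-bearing carbons stand opposite each other and each methylene group is bonded to both of them. Each of C4 and C8 also carries one hydrogen, and the drawing fixes the configuration at these two centres. The bonds C4-C7 and C9-C8 break; they are opposite edges of the ring and share no atom. C4-C9 rises to a double bond, and C8-C7 rises to a double bond. At the transition state the reacting atoms C4, C7, C8 and C9 form a ring of four atoms. One molecule gives two molecules of propene, `C[CH:4]=[CH2:9]` and `C[CH:8]=[CH2:7]`: the ring is gone, and each new double bond joins a carbon bearing a methyl group and a hydrogen to a methylene end. In this class one molecule passes through the saddle point; its barriers here are measured from the minimum at the reactant end of the path, at B3LYP-D3(BJ)/def2-SVP, on that level's own geometries and harmonic frequencies, the gas ideal at 1 atm, 298.15 K. To the electronic barrier are added the changes in zero-point energy and thermal enthalpy and the entropy term, which is minus the temperature times the change in entropy. In free energy the barrier of this step reads 90.7 kcal/mol, in electronic energy 95.2 kcal/mol: they differ by the correction, -4.5 kcal/mol. One molecule keeps its translation and nearly all its rotation: the entropy term alone comes to -0.7 kcal/mol. Four in five of 63 counted steps of the class show a correction from -5.0 kcal/mol to -1.7 kcal/mol, median -3.3 kcal/mol; this step's correction lies inside that range. For a further step of the class: its electronic barrier less 3.3 kcal/mol, margin 1.7 kcal/mol: enough in at least four of five counted steps. The rule's answer for this step is 91.9 kcal/mol, the calculated barrier 90.7 kcal/mol; they part by 1.2 kcal/mol: inside the margin.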